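The bonds at stake in `[H]/N=[C:4](\OC)[NH:8][CH:5]=[O:6]>>[H]/N=[C:4](\OC)[O:6]/[CH:5]=[N:8]/[H]` come first. C4-O6 forms. C4-N8 breaks. The bonds that change in this step: a carbon-oxygen bond forms, a carbon-nitrogen bond breaks, a carbon-nitrogen single bond becomes a double bond and a carbon-oxygen double bond becomes a single bond; the members of its class, steps that start from one molecule, drawn from two public data sets and recomputed here, share this pattern. In the steps of one class the same bonds change and the same ones share an atom; the members have at most 10 non-hydrogen atoms. Now the drawing, atom by atom. The reactant is an open chain with no ring in it. C4 is the carbon with three neighbours: an imine nitrogen, double-bonded and carrying one hydrogen, a methoxy oxygen, and N8. N8 bears one hydrogen and bridges C4 and C5. C5 is a formyl carbon, with one hydrogen and a double bond to O6, and O6 has no other neighbour. Counting along the chain, O6 sits three bonds from C4. The carbon C4, with its imine and methoxy groups, has to pass from N8 to O6 inside one molecule. At the saddle point the reacting atoms C4, N8, C5 and O6 form a ring of four atoms. On the other side of the bond changes, N8-C5 rises to a double bond and C5-O6 drops to a single bond. The product is an open chain too, and what is new in it is the oxygen bridge: O6 links C4 and C5. C4 now bears two oxygens and the imine nitrogen, C5 bears one hydrogen, O6 and N8, and N8 bears one hydrogen and C5 alone. Counted from the minimum at the reactant end of the path: electronic energies, gas phase, geometries from B3LYP-D3(BJ)/def2-SVP throughout. At M06-2X/def2-TZVP this step's barrier is 57.0 kcal/mol, at ωB97M-V/def2-TZVP 55.2 kcal/mol: a move by -1.8 kcal/mol. Its class, 122 steps computed alike, has a median of -2.3 kcal/mol for that change, with eight of ten from -3.6 kcal/mol to -1.6 kcal/mol: this step lies inside that span. For a next step computed alike expect the barrier at ωB97M-V/def2-TZVP within 1.3 kcal/mol of its barrier at M06-2X/def2-TZVP plus the class's median: it held in eight of ten or more of these steps. Left as it stands, this step's 57.0 kcal/mol at M06-2X/def2-TZVP lies 1.8 kcal/mol from its barrier at ωB97M-V/def2-TZVP; the sum with the median, 54.7 kcal/mol, is 0.5 kcal/mol off, within the allowance. This step is itself among the 122 steps counted.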